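Two bonds have to be made in `C[C:7](C)=[S+:9][O-:4].C[C:8]#[C:3]c1ccc(C#N)cc1>>C[C:7]1(C)[S:9][O:4][C:3](c2ccc(C#N)cc2)=[C:8]1C`: C7-C8 and O4-C3. On the board, C7-S9 drops to a single bond and C8-C3 drops to a double bond. C7 carries two methyl groups and is joined to S9, which carries O4. On the other partner, C3 carries the aromatic ring with its cyano group and C8 carries a methyl group. So the new ring of the product runs C7, S9, O4, C3, C8: five atoms as drawn.

As drawn, from left to right, this step is a 1,3-dipolar cycloaddition of a sulfine (a thiocarbonyl oxide) to an alkyne.

We locate the saddle point by optimisation at B3LYP-D3(BJ)/def2-SVP in the gas phase, and the minima on both sides likewise. At that saddle point the reacting atoms form a ring of five atoms. Every other level we bring in is a single point on those geometries, and we give each level its own column on the board.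

Two questions lie open. How high does the saddle point stand above the complex of the two partners? And how far does that height differ from level to level?

For the whole board, what follows is electronic energy at B3LYP-D3(BJ)/def2-SVP in the gas phase wherever nothing else is named, with each barrier counted from the complex of the two partners. In the opening column, the calculation gives the step a barrier of 24.0 kcal/mol in electronic energy above the complex of the two partners at B3LYP-D3(BJ)/def2-SVP in the gas phase. For the step as a whole we write down a reaction energy of -46.0 kcal/mol in electronic energy between the minima at the two ends of the path at B3LYP-D3(BJ)/def2-SVP in the gas phase.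

The next column is the same level with the dispersion term struck out. Computed on our geometries, this column holds a barrier of 28.8 kcal/mol in electronic energy above the complex of the two partners at B3LYP/def2-SVP//B3LYP-D3(BJ)/def2-SVP in the gas phase. Beneath it we enter a reaction energy of -41.4 kcal/mol in electronic energy between the minima at the two ends of the path at B3LYP/def2-SVP//B3LYP-D3(BJ)/def2-SVP in the gas phase. What does the dispersion term itself contribute? At B3LYP-D3(BJ)/def2-SVP, in electronic energy, the D3(BJ) dispersion term lowers the barrier, counted from the complex of the two partners, by 4.8 kcal/mol.

Now we keep the basis set of those two columns and change the functional. The third column carries a barrier of 28.2 kcal/mol in electronic energy above the complex of the two partners at ωB97X-D/def2-SVP//B3LYP-D3(BJ)/def2-SVP in the gas phase. Beneath it stands a reaction energy of -52.3 kcal/mol in electronic energy between the minima at the two ends of the path at ωB97X-D/def2-SVP//B3LYP-D3(BJ)/def2-SVP in the gas phase. What is the shift against the geometry's own level? In electronic energy in the gas phase, the change from B3LYP-D3(BJ)/def2-SVP to ωB97X-D/def2-SVP//B3LYP-D3(BJ)/def2-SVP raises the barrier, counted from the complex of the two partners, by 4.2 kcal/mol.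

The last column changes the functional again, and the basis set with it. Here the step has a barrier of 30.6 kcal/mol in electronic energy above the complex of the two partners at ωB97M-V/def2-TZVP//B3LYP-D3(BJ)/def2-SVP in the gas phase. Beneath it we write a reaction energy of -39.9 kcal/mol in electronic energy between the minima at the two ends of the path at ωB97M-V/def2-TZVP//B3LYP-D3(BJ)/def2-SVP in the gas phase. One shift remains to enter on the board. In electronic energy in the gas phase, the change from B3LYP-D3(BJ)/def2-SVP to ωB97M-V/def2-TZVP//B3LYP-D3(BJ)/def2-SVP raises the barrier, counted from the complex of the two partners, by 6.6 kcal/mol.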